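The bonds to be made and broken are read from the reaction as drawn, `C=C([N:5]=C)[C:9](CO)=[CH2:6]>>C=C1[N+:5](=C)[CH2:6][C-:9]1CO`: C6-N5 forms, and C9-C6 drops to a single bond, while no bond breaks outright. The steps classed with this one are steps that start from one molecule, taken from a public data set and computed anew; they share one pattern of bonds with it: a carbon-nitrogen bond forms and a carbon-carbon double bond becomes a single bond. Membership goes by the changing bonds and by which of them share an atom, not by what else the molecule bears; the largest member has 10 non-hydrogen atoms. The reactant is an open, uncharged chain built around an unlabelled carbon that carries a terminal methylene through a double bond and has single bonds to N5 and to C9. N5 has no hydrogen; its second bond is a double bond to a methylene carbon. C9 has no hydrogen either: it carries a hydroxymethyl group and stands doubly bonded to C6, a terminal methylene carbon. Along the chain, N5 and C6 are separated by two carbons, the unlabelled one and C9, so the new bond closes a ring of four atoms. In the product that ring consists of N5, C6, C9 and the unlabelled carbon. N5 is now bonded to three carbons, two by single bonds and one by a double bond, and bears a formal positive charge. C6 has become a ring methylene, singly bonded to N5 and to C9. C9 bears a formal negative charge and three single bonds to carbon. On geometries from B3LYP-D3(BJ)/def2-SVP throughout: electronic energies in the gas phase, with barriers from the minimum at the reactant end of the path. At B3LYP/def2-SVP this step's barrier is 59.4 kcal/mol, at B3LYP-D3(BJ)/def2-SVP 59.9 kcal/mol: a move by +0.5 kcal/mol. Over 96 steps of the class, computed alike, that change has a median of -0.4 kcal/mol; its middle eight tenths run from -1.3 kcal/mol to +0.4 kcal/mol: this step lies over the upper end of that span. The class's median move is small, -0.4 kcal/mol, so it is the allowance that counts; what carries over to a next step computed alike is the barrier at B3LYP/def2-SVP plus the class's median, with an allowance of 0.9 kcal/mol, as an estimate of the barrier at B3LYP-D3(BJ)/def2-SVP: the sum lay that near in eight of ten or more of the steps counted. Left as it stands, this step's 59.4 kcal/mol at B3LYP/def2-SVP lies 0.5 kcal/mol from its barrier at B3LYP-D3(BJ)/def2-SVP; adding the median gives 59.0 kcal/mol and leaves 0.9 kcal/mol: within the allowance; on this step the median added makes the miss larger, not smaller; the allowance is the greater distance from the median to an end of the span, so a step past the end nearer the median may still lie within it. This step is one of the 96 steps counted.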